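Let us put the two pyrroles side by side on the board and read them as drawn. The methyl member is `Cc1[cH:3][cH:9][c:1](C)[nH:6]1`, the hydrogen member is `Cc1[cH:3][cH:9][cH:1][nH:6]1`. In both, H3 sits on C3, and C9 is the ring carbon next to it. C9 is bonded on its other side to C1, and C1 is bonded to the ring nitrogen N6. The one change is the group on C1, a methyl group in one case and a hydrogen in the other. C1 is next to C9, an atom that takes up a bond, and is itself no end of a forming or breaking bond.

What has to happen is the same in both drawings: C3-H3 breaks, C9-H3 forms, and the three atoms C3, H3 and C9 make up the reacting ring. The product, `CC1=[C-:3][CH2:9][C+:1](C)[NH:6]1` for the methyl member, is drawn with a formal negative charge on C3 and a formal positive charge on C1.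

That last point is where the forecaster started. The forecaster reasoned that the positive charge on C1 would already be developing at the transition state. A methyl group on that carbon should then stabilise the charge by donating electron density. The forecaster thought that the methyl group would stay out of the way of the migrating hydrogen, and that it would do no harm to the negative end. We would therefore expect the methyl member to cross with less effort, by a clear margin.

Now we need energies, and the convention comes with them: barriers are counted from the minimum at the reactant end of the path; unless something else is named they are given in electronic energy, in the gas phase, at ωB97M-V/def2-TZVP//B3LYP-D3(BJ)/def2-SVP. At this level of theory, the barrier of the methyl member and that of the hydrogen member lie 0.6 kcal/mol apart, which counts as about the same. On the direction, the forecast that the methyl member would have the lower barrier does not hold: the barrier for the hydrogen member, 83.2 kcal/mol, and that for the methyl member, 82.6 kcal/mol, are about the same. On the size, the forecast of 4.0 kcal/mol for the gap by which the methyl member would lie below the other came out 3.4 kcal/mol too large.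

Next we look at each transition state. A word on the measures: the bond orders are of Wiberg's kind, in the IAO basis and the charges are IAO charges, at B3LYP-D3(BJ)/def2-SVP. The calculation finds that the transition state is late in both members. For the migrating hydrogen and its two carbons, the two members are about the same in the mean share of their change in bond order that the two forming and breaking bonds have made, the charge on H3, the charge on C3, the charge on C9 and the synchronicity, all at the transition state.

What remains is where the step ends, and here the calculation gives a distinction: the reaction energy in electronic energy between the minima at the two ends of the path at ωB97M-V/def2-TZVP//B3LYP-D3(BJ)/def2-SVP in the gas phase for the methyl member, 74.4 kcal/mol, is lower than that for the hydrogen member, 77.1 kcal/mol.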